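`C=[C:6]=[C:2](C)N.C[O:5][CH3:7]`

The ring of atoms in which the bonds change has four atoms at the saddle point, C2, C6, C7 and O5, and it belongs to this reaction: `C=[C:6]=[C:2](C)N.C[O:5][CH3:7]>>C=[C:6]([C@@:2](C)(N)[O:5]C)[CH3:7]`. A carbon-carbon bond forms, a carbon-oxygen bond forms, a carbon-oxygen bond breaks and a carbon-carbon double bond becomes a single bond: this step and the other members of its class, steps that start from two molecules, taken from a public data set and computed anew, share this pattern of bonds. In the steps of one class the same bonds change and the same ones share an atom; the members have at most 10 non-hydrogen atoms.

What are the two molecules? One is an allene, a row of three carbons joined by two double bonds. One end of the row is a methylene end. C6 is the central carbon and carries no substituent. C2, at the other end, bears a methyl group and an amino group. The second molecule is dimethyl ether: O5 stands between two methyl groups, and C7 is the carbon of one of them.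

Which bonds change, and between which atoms? C7-O5 breaks. Each end of that bond takes a new bond to one atom of the C2-C6 double bond: C7-C6 forms at the central carbon, and O5-C2 forms at the carbon with the amino group. C2-C6 drops to a single bond.

What is new in the product? C6 now bears the methyl group of C7, next to its methylene end and C2. C2 now bears a methoxy group through O5, next to its methyl group, its amino group and C6. These are four different groups, and the product is drawn with one defined configuration at C2.

The two barriers are taken from the separated molecules; one level serves throughout, B3LYP-D3(BJ)/def2-SVP, for geometries and harmonic frequencies too; free energies are for ideal gases at 1 atm each, 298.15 K; in this class two molecules meet at the saddle point. A free energy of activation holds more than the electronic barrier: the changes in zero-point energy and thermal enthalpy, and the entropy change times minus the temperature. +9.7 kcal/mol: that is the correction of this step, whose barrier is 69.4 kcal/mol in electronic energy and 79.1 kcal/mol in free energy. +11.4 kcal/mol is the entropy term by itself: where two molecules moved and turned freely, one unit does so at the saddle point, and the rest has become vibration. Among 170 steps of this class the correction runs from +9.8 kcal/mol to +14.2 kcal/mol in four cases of five, with +12.6 kcal/mol as its median; the step told here lies under that range. With 12.6 kcal/mol added, the electronic barrier met the barrier in free energy within 2.8 kcal/mol in at least four of five counted steps; the same serves for a further step of the class. 69.4 kcal/mol plus 12.6 kcal/mol makes 82.0 kcal/mol; computed: 79.1 kcal/mol; the gap, 2.9 kcal/mol, lies outside the margin.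

How often such an estimate holds was counted on some computed cases of the class; for further cases it may hold less often.

On the same geometries the more reliable ωB97M-V/def2-TZVP gives this step an electronic barrier of 76.4 kcal/mol.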